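Notes to self on the ylide plus trifluoropropene cycloaddition, walked from the reactant end of the path. At that end nothing is joined yet. There are two separate molecules: `C/[N+:3]([CH2-:6])=[CH:5]\C#N` and `FC(F)(F)[CH:9]=[CH2:7]`. In the ylide, N3 carries the formal positive charge and a methyl group. On one side of N3 sits the methylene carbon C6, drawn with the negative charge. On the other side sits C5, drawn with a double bond to N3 and bearing the cyano group. In the alkene, C7 is the unsubstituted methylene end and C9 bears the trifluoromethyl group.

The product is `C[N:3]1[CH2:6][C@@H:9](C(F)(F)F)[CH2:7][C@@H:5]1C#N`, a five-membered ring made of one nitrogen and four carbons. Reading the two drawings against each other gives the bond list. C5-C7 forms, and C6-C9 forms. C7-C9 drops to a single bond, and so does N3-C5. In the ring, the cyano-bearing carbon is joined to the plain methylene carbon of the alkene, and the methylene carbon of the ylide is joined to the carbon with the trifluoromethyl group. The shape of the transition state is exo.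

Questions to carry along the path. Do the two new carbon-carbon bonds change together or one after the other? Where in the bond-changing stretch does the transition state lie? How high is the barrier?

Bookkeeping for when I come back to these notes: bond orders are Wiberg bond orders in the IAO basis. And for the energies, what follows is electronic energy at B3LYP-D3(BJ)/def2-SVP in the gas phase wherever nothing else is named, with each barrier counted from the complex of the two partners.

The thing to watch at each stop is the pair of gaps between the ylide ends and the alkene carbons, with the energy beside them. Here is a stop in the opening part of the stretch: 25% into the stretch of the path in which the bonds change, the electronic energy at B3LYP-D3(BJ)/def2-SVP in the gas phase stands at 1.6 kcal/mol above the complex of the two partners; C5-C7 is 2.47 Å long (bond order 0.22), C6-C9 is 2.51 Å long (0.20).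

Where is the saddle point relative to that stop? In the computed path, the transition state comes at 29% of the stretch of the path in which the bonds change. On its character, judged by how far the bond changes have come, the transition state is early.

Now the height. The path's own level gives a barrier in electronic energy above the complex of the two partners at B3LYP-D3(BJ)/def2-SVP in the gas phase that comes to 1.6 kcal/mol. A single point on the same geometry yields a barrier in electronic energy above the complex of the two partners at ωB97M-V/def2-TZVP//B3LYP-D3(BJ)/def2-SVP in the gas phase that comes to 2.7 kcal/mol.

Next, look at the same two gaps close to the product end, and read the energy there as well: 97% into the stretch of the path in which the bonds change, the electronic energy at B3LYP-D3(BJ)/def2-SVP in the gas phase stands at 38.1 kcal/mol below the complex of the two partners; C5-C7 is 1.70 Å long (bond order 0.90), C6-C9 is 1.70 Å long (0.90).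

That leaves the question of sequence for the two new bonds, and the calculation finds that along the path C5-C7 and C6-C9 change together.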